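Look at the reactant `CC(N)[N:2](C)[CH:1](C)[NH2:3]` and take stock of what surrounds the reacting atoms. C1 is a carbon that bears four different things: a methyl group, the hydrogen H1, the amino nitrogen N3 and the tertiary nitrogen N2. N2 in turn bears a methyl group and a second carbon that carries its own methyl and amino groups. Now look at the products, `C[C-:1]=[NH2+:3]` and `CC(N)[NH:2]C`. What has to change? C1-N2 breaks, C1-H1 breaks, and N2-H1 forms, so the hydrogen that sat on C1 belongs to N2 in the product. C1 keeps only its methyl group and N3, and it is drawn with a formal negative charge next to a positively charged N3. The three reacting atoms, C1, N2 and H1, make a ring of three atoms at the transition state.

That leaves you with questions. How long are the three bonds at the saddle point? Which of them has changed by the larger share? And what does it cost to make a fragment like this?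

The energies are electronic energies at B3LYP-D3/TZVP in the gas phase, each side as the set optimised it, each molecule on its own: the energies and the saddle point come from the RGD1 data set, which assigned the saddle point to this reaction with a trained classifier and reports no path followed from it at a DFT level. Ours are the bond orders (Wiberg, IAO basis) and the IAO charges, at B3LYP-D3(BJ)/def2-SVP on the set's geometries.

Take the geometry to begin with. The optimised saddle point has N2-H1 at 1.52 Å and C1-H1 at 1.19 Å and C1-N2 at 2.57 Å at the transition state. How do the two bonds at C1 compare in bond order? Here the bond order of C1-H1 at the transition state, 0.68, is larger than that of C1-N2, 0.32. In shares of change, C1-N2 has made 66% of its change in bond order at the transition state, while C1-H1 has made 27% of its change in bond order. For the new bond to hydrogen, N2-H1 has made 26% of its change in bond order. You can set the carbon-nitrogen bond against the hydrogen's new bond directly: at the transition state, C1-N2 is further along than N2-H1. What about the nitrogen that stays on C1? The calculation finds C1-N3 with a bond order of 1.57 at the transition state. And where does the saddle point stand overall? On the three bonds as a group, the three forming and breaking bonds have made 40% of their change in bond order on average, and the transition state is early.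

Now the energies. How high is the climb? The computed result is a barrier above the reactant that comes to 52.9 kcal/mol. How do the two sides compare? The two products give a reaction energy that comes to 48.6 kcal/mol. What remains for the way back is a reverse barrier above the separate products that comes to 4.3 kcal/mol.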